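`[H]/N=C(/C)C=[CH2:7].[H]/N=[CH:2]\[O:9]C`

C2-C7 and O9-H7 form, and C7-H7 and C2-O9 break, in the reaction `[H]/N=C(/C)C=[CH2:7].[H]/N=[CH:2]\[O:9]C>>C[OH:9].[H]\N=C(C)/C=[CH:7]\[CH:2]=N/[H]`. The bonds that change in this step: a carbon-carbon bond forms, a hydrogen-oxygen bond forms, a carbon-hydrogen bond breaks and a carbon-oxygen bond breaks; the members of its class, steps that start from two molecules, drawn from a public data set and recomputed here, share this pattern. The sorting looks at the changing bonds and at which of them share an atom, at nothing beyond in the molecules; the members hold up to 10 non-hydrogen atoms.

The molecule `[H]/N=C(/C)C=[CH2:7]` is an imine: its imine carbon carries a methyl group and a vinyl group, and its nitrogen bears a hydrogen. C7 is the methylene end of that vinyl group, with two hydrogens, and H7 is one of them. The carbon next to C7 bears one hydrogen and the imine carbon. In the partner, `[H]/N=[CH:2]\[O:9]C`, the reacting carbon C2 carries one hydrogen, a double bond to a nitrogen that bears a hydrogen, and a single bond to O9. O9 carries a methyl group. At the saddle point, C2, C7, H7 and O9 form a ring of four atoms. One product is methanol, `C[OH:9]`, in which O9 bears its methyl group and the former H7. The other is `[H]\N=[CH:2]/[CH:7]=C\C(C)=N/[H]`, where C2-C7 is the new bond: C7 now bears one hydrogen and C2, and a chain of four carbons has an imine group at each end.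

One level throughout, B3LYP-D3(BJ)/def2-SVP, gas phase, geometries and harmonic frequencies included; in this class two molecules meet at the saddle point; each barrier is taken from the separated molecules. Vibrations keep half a quantum each even at absolute zero: the zero-point energy; its change on the way to the saddle point goes into the barrier. With zero-point energy the barrier of this step reads 70.3 kcal/mol, in electronic energy 74.1 kcal/mol: they differ by the correction, -3.8 kcal/mol. Over 71 counted steps of the class: a median correction of -3.0 kcal/mol, -4.0 kcal/mol to -2.1 kcal/mol for four in five; this step's correction lies inside that range. With only the electronic barrier of a further step in hand: take off 3.0 kcal/mol, keep 1.0 kcal/mol as margin; at least four of five counted steps lay inside. Checked on this step itself: 71.1 kcal/mol from the rule, 70.3 kcal/mol from the calculation, a distance of 0.8 kcal/mol, inside the margin. B3LYP-D3(BJ)/def2-SVP puts this step's electronic barrier too low: on the same geometries ωB97M-V/def2-TZVP gives 82.5 kcal/mol.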